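Start with the bonds in `COc1ccc([C:8]2=[CH:3][O:5][C@@H:1]2C)cc1>>COc1ccc(/[C:8]([CH:3]=[O:5])=[CH:1]\C)cc1`. O5-C1 breaks, and it is the one bond lost from the ring. C3-C8 drops to a single bond, O5-C3 rises to a double bond, and C8-C1 rises to a double bond. The starting material is a four-membered ring of three carbons and one oxygen. C1 carries the methyl group, C8 carries the methoxyphenyl group, and C3 carries one hydrogen. The product is an open-chain aldehyde: C3 is now the aldehyde carbon attached to C8, and C8-C1 is the alkene.

The step drawn here, read from left to right, is a four-electron ring opening of a 2H-oxete.

A chemist wanting to handle this ring has a few questions. How high is the climb to the saddle point? How much does that height depend on the kind of energy quoted, and on the method used? And where does the step end?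

A word on the yardstick: unless something else is named, an energy here is an electronic energy at ωB97M-V/def2-TZVP on geometries from B3LYP-D3(BJ)/def2-SVP in the gas phase, and a barrier is counted from the reactant at its lowest located minimum. The calculation gives the ring opening a 26.6 kcal/mol barrier in electronic energy above the reactant at its lowest located minimum at ωB97M-V/def2-TZVP//B3LYP-D3(BJ)/def2-SVP in the gas phase. That figure is the starting point for the other kinds of energy.

With zero-point energy, the same saddle point has a 24.8 kcal/mol barrier in electronic energy with zero-point energy above the reactant at its lowest located minimum at ωB97M-V/def2-TZVP//B3LYP-D3(BJ)/def2-SVP in the gas phase. The enthalpy of activation is the difference in enthalpy between the saddle point and the reactant, which is the electronic climb plus zero-point and thermal energy at constant pressure. This step carries a 24.9 kcal/mol barrier in enthalpy above the reactant at its lowest located minimum at ωB97M-V/def2-TZVP//B3LYP-D3(BJ)/def2-SVP in the gas phase. Next comes a 24.5 kcal/mol barrier in free energy (harmonic, 1 atm) above the reactant at its lowest located minimum at ωB97M-V/def2-TZVP//B3LYP-D3(BJ)/def2-SVP in the gas phase. With the low modes treated after Grimme, the step has a 24.5 kcal/mol barrier in free energy (low modes after Grimme, 1 atm) above the reactant at its lowest located minimum at ωB97M-V/def2-TZVP//B3LYP-D3(BJ)/def2-SVP in the gas phase. Changing the standard state brings us to a 24.5 kcal/mol barrier in free energy (low modes after Grimme, 1 M) above the reactant at its lowest located minimum at ωB97M-V/def2-TZVP//B3LYP-D3(BJ)/def2-SVP in the gas phase.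

Keep the geometries and change the method, and the barrier in electronic energy above the reactant at its lowest located minimum in the gas phase, always with the saddle point and the minima on both sides as optimised at B3LYP-D3(BJ)/def2-SVP, comes to 23.8 kcal/mol at B3LYP-D3(BJ)/def2-SVP, 28.9 kcal/mol at M06-2X/6-311+G(d,p), 26.4 kcal/mol at ωB97X-D/6-311+G(d,p), 26.9 kcal/mol at ωB97X-D/def2-TZVP and 26.6 kcal/mol at ωB97M-V/def2-TZVP. Each of these can be set against the level that made the geometries. In electronic energy in the gas phase, the change from B3LYP-D3(BJ)/def2-SVP to M06-2X/6-311+G(d,p)//B3LYP-D3(BJ)/def2-SVP raises the barrier, counted from the reactant at its lowest located minimum, by 5.1 kcal/mol. Next, in electronic energy in the gas phase, the change from B3LYP-D3(BJ)/def2-SVP to ωB97X-D/6-311+G(d,p)//B3LYP-D3(BJ)/def2-SVP raises the barrier, counted from the reactant at its lowest located minimum, by 2.6 kcal/mol. In electronic energy in the gas phase, the change from B3LYP-D3(BJ)/def2-SVP to ωB97X-D/def2-TZVP//B3LYP-D3(BJ)/def2-SVP raises the barrier, counted from the reactant at its lowest located minimum, by 3.1 kcal/mol.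

That leaves the end of the step, the open-chain aldehyde. The step shows a -23.4 kcal/mol reaction energy in electronic energy between the minima at the two ends of the path at B3LYP-D3(BJ)/def2-SVP in the gas phase. It shows a -21.2 kcal/mol reaction energy in electronic energy between the minima at the two ends of the path at ωB97M-V/def2-TZVP//B3LYP-D3(BJ)/def2-SVP in the gas phase.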